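`[cH:4]1[cH:8][n:9][n:10][cH:7][n:5]1.C[C:2](C)=[CH2:11]>>C[C:2]1(C)[C@H:8]2[CH:4]=[N:5][C@H:7]([N:10]=[N:9]2)[CH2:11]1`

`[cH:4]1[cH:8][n:9][n:10][cH:7][n:5]1.C[Si](C)(C)[C:2](C)=[CH2:11]>>C[Si](C)(C)[C@@:2]1(C)[C@@H:8]2[CH:4]=[N:5][C@@H:7]([N:10]=[N:9]2)[CH2:11]1`

Each of the two reactions drawn here, read from left to right, is a Diels-Alder reaction of an azine with an alkene or allene.

Same in the methyl member and the trimethylsilyl member: the ring partner, a triazine whose six ring atoms run C4, C8, N9, N10, C7, N5, with N9 and N10 adjacent and N5 alone between C7 and C4. Also the same: the alkene's two reacting carbons, a methylene end C11 and C2, which carries two substituents and no hydrogen. One of those substituents is a methyl group in both members.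

Two bonds form, C8-C2 and C7-C11, so the alkene adds across the ring at C8 and C7. These two ring carbons are linked through N9 and N10 on one side and through C4 and N5 on the other. No bond is drawn as breaking outright. C2-C11 drops to a single bond. In the ring, N9-N10 and C4-N5 each rise to a double bond, and C8-N9, N10-C7, C4-C8 and C7-N5 each drop to a single bond.

The one change is the other substituent on C2: a methyl group in the methyl member, a trimethylsilyl group in the trimethylsilyl member, attached through its silicon. It sits directly on C2, a reacting atom of the new C8-C2 bond.

Each product is a bicycle with C8 and C7 as bridgeheads and three two-atom bridges: N9-N10, C4-N5 and C2-C11.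

All barriers here are electronic energies from one level, B3LYP-D3(BJ)/def2-SVP; the two barriers have the same kind of zero: the separated molecules; no structure is optimised anew in the solvent model: the geometries are the gas-phase ones; at 1.0 kcal/mol or less a gap counts as too close to call.

The barriers in the gas phase are 16.8 kcal/mol for the methyl member and 13.2 kcal/mol for the trimethylsilyl member; the gap is 3.6 kcal/mol, and the lower barrier is the trimethylsilyl member's.

For the methyl member the barrier in a conductor-like polarizable continuum model of toluene is 16.8 kcal/mol, for the trimethylsilyl member it is 13.6 kcal/mol: the trimethylsilyl member has the lower barrier, by 3.2 kcal/mol.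

From the gas phase to the conductor-like model of toluene the methyl member's barrier moves by 0.0 kcal/mol and the trimethylsilyl member's by +0.4 kcal/mol: the gap (the trimethylsilyl member's barrier less the methyl member's) goes from -3.6 kcal/mol to -3.2 kcal/mol and so moves by 0.4 kcal/mol.

Over 319 counted pairs, made of 277 reactions of this class, 0.5 kcal/mol is the median size of a barrier's move and 0.3 kcal/mol that of a gap's; eight of ten gaps move by 0.8 kcal/mol or less; of the 193 pairs with a called gap in the gas phase the order is the same in the conductor-like model of toluene for 166, the other way round for none and too close to call for 27; this pair is one of those counted.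

When a further pair of the class is taken up, the gap in the gas phase carries over to the conductor-like model of toluene as it is, within 0.8 kcal/mol in eight cases of ten; a barrier by itself moves by 0.5 kcal/mol in the median, more than a gap (0.3 kcal/mol) but less than twice as far; the 0.8 kcal/mol comes from the spread of the gaps' moves and says nothing of the error of the continuum model.

This pair's gap moves by 0.4 kcal/mol, within the allowance of 0.8 kcal/mol; and the order stands: the lower barrier is the trimethylsilyl member's in the gas phase and in the conductor-like model of toluene.

How often such an estimate holds was counted on some computed cases of the class; for further cases it may hold less often.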